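`CC(C)[O:9][C:2]1(CC2CC2)[N:1]=[N:5]1`

The bonds to watch are C2-N1 and C2-N5, and here they are in the reaction as drawn: `CC(C)[O:9][C:2]1(CC2CC2)[N:1]=[N:5]1>>CC(C)[O:9][C:2]CC1CC1.[N:1]#[N:5]`. Both of them break, and the two nitrogens leave as one molecule, `[N:1]#[N:5]`. N1-N5 rises to a triple bond. What stays behind? A carbon, C2, with two bonds, one to O9 and one to a chain.

That is the cyclopropyl member. Its partner in this comparison is the methoxymethyl member, `COCC[C:2]1([O:9]C(C)C)[N:1]=[N:5]1`. Lay the two drawings side by side and you can see what has been changed. In both, C2 carries the isopropoxy group through O9, and it carries a methylene group. Now go out along the chain: in one member that methylene carries a cyclopropyl ring, in the other a methoxymethyl group. Nothing else differs.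

Where does the change sit, then? Not on C2, the atom that loses its two bonds to nitrogen, and not on the atom next to it, but one position further off. That leaves you three things to ask. Does a group out there touch the barrier at all? Do C2-N1 and C2-N5 look different at the saddle point from one member to the other? And does the end of the step shift? Keep those questions open and go through them in turn.

Start with the barrier. For the energies from here on, the level is ωB97M-V/def2-TZVP//B3LYP-D3(BJ)/def2-SVP in the gas phase, the energies are given in electronic energy and a barrier is counted from the reactant at its lowest located minimum, unless something else is named. Between the two members, going from the methoxymethyl member to the cyclopropyl member lowers the barrier in electronic energy above the reactant at its lowest located minimum at ωB97M-V/def2-TZVP//B3LYP-D3(BJ)/def2-SVP in the gas phase by 1.1 kcal/mol, from 31.6 kcal/mol to 30.5 kcal/mol.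

Now look at each saddle point. C2 is the atom shared by both breaking bonds, and you can ask how long each of them is. In the calculation, C2-N5 at the transition state of the methoxymethyl member, 2.01 Å, is longer than C2-N1, 1.71 Å. For the partner, C2-N1 at the transition state of the cyclopropyl member, 1.72 Å, is shorter than C2-N5, 2.01 Å.

Next, you need one definition: by bond order is meant the Wiberg bond order in the IAO basis, at B3LYP-D3(BJ)/def2-SVP. With that in hand, how do the two members compare at the saddle point, bond by bond? The two members are about the same in the C2-N1 distance, the C2-N5 distance, the mean share of their change in bond order that the two breaking bonds have made and the synchronicity, all at the transition state. And where on the path does that point sit? The transition state is early in both members.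

Now go to the far end of the step, with the carbon fragment and the nitrogen molecule apart. What energy does the calculation give there? The reaction energy in electronic energy between the separate, relaxed molecules of the two sides at ωB97M-V/def2-TZVP//B3LYP-D3(BJ)/def2-SVP in the gas phase for the methoxymethyl member, -0.9 kcal/mol, and that for the cyclopropyl member, -0.7 kcal/mol, are about the same.

And the two barriers from the geometry calculation alone? Computed this way, the barrier in electronic energy above the reactant at its lowest located minimum at B3LYP-D3(BJ)/def2-SVP in the gas phase for the methoxymethyl member, 30.2 kcal/mol, is higher than that for the cyclopropyl member, 28.4 kcal/mol.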